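Notes to self, starting from the drawing: `C/[CH:9]=[CH:2]/[CH:7]=[CH2:8].COC(=O)OC[CH:3]=[O:1]>>COC(=O)OC[C@H:3]1[C@H:9](C)[CH:2]=[CH:7][CH2:8][O:1]1`. C9 carries the methyl group at one end of the diene, and C8 at the other end is a bare methylene. C3 is the aldehyde carbon, O1 is its oxygen, and the methylene next to C3 carries the carbonate group. Two bonds form, C9-C3 and C8-O1, and the product is a six-membered ring of O1, C3, C9, C2, C7 and C8. C2-C7 rises to a double bond, while C9-C2, C7-C8 and C3-O1 each drop to a single bond.

The step drawn here, read from left to right, is a hetero-Diels-Alder reaction of a diene with a heterodienophile.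

The forecaster reasoned that a plain aldehyde is a weak partner for a diene. The forecaster thought the carbonate side chain on C3 helps only mildly because it is one carbon removed and unconjugated. The forecaster reasoned that pairing the methyl-bearing C9 with the electrophilic C3 is the weaker electronic match. The forecaster concluded that both points should push the barrier up. For the overall energy, the forecaster reasoned that trading the carbonyl pi bond and a carbon-carbon pi bond for two single bonds releases energy. It expected less release than in an all-carbon ring closure because the carbonyl pi bond is strong.

Now the energies. The level is ωB97M-V/def2-TZVP//B3LYP-D3(BJ)/def2-SVP in the gas phase, the energies are given in electronic energy and a barrier is counted from the separated molecules, unless something else is named. This step's numbers are for its exo transition state, which lies above the endo one. The climb to the saddle point comes to a barrier of 25.9 kcal/mol above the separated molecules, in electronic energy at ωB97M-V/def2-TZVP//B3LYP-D3(BJ)/def2-SVP in the gas phase. The blind forecast of 30.0 kcal/mol for the barrier in electronic energy above the separated molecules at ωB97M-V/def2-TZVP//B3LYP-D3(BJ)/def2-SVP in the gas phase turned out 4.1 kcal/mol too high.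

Next I go through the kinds of energy on that same saddle point. Zero-point energy comes first, with a barrier of 28.4 kcal/mol above the separated molecules, in electronic energy with zero-point energy at ωB97M-V/def2-TZVP//B3LYP-D3(BJ)/def2-SVP in the gas phase. Enthalpy gives a barrier of 27.2 kcal/mol above the separated molecules, in enthalpy at ωB97M-V/def2-TZVP//B3LYP-D3(BJ)/def2-SVP in the gas phase. Free energy enters with a barrier of 42.0 kcal/mol above the separated molecules, in free energy (harmonic, 1 atm) at ωB97M-V/def2-TZVP//B3LYP-D3(BJ)/def2-SVP in the gas phase.

Reminder on the low-mode treatment after Grimme: each vibration's entropy lies between that of a harmonic oscillator and that of a free rotor, the softer the vibration the closer to the rotor, while zero-point energy and enthalpy stay harmonic. That treatment arrives at a barrier of 42.6 kcal/mol above the separated molecules, in free energy (low modes after Grimme, 1 atm) at ωB97M-V/def2-TZVP//B3LYP-D3(BJ)/def2-SVP in the gas phase. The standard state comes last, with a barrier of 40.1 kcal/mol above the separated molecules, in free energy (harmonic, 1 M) at ωB97M-V/def2-TZVP//B3LYP-D3(BJ)/def2-SVP in the gas phase and a barrier of 40.7 kcal/mol above the separated molecules, in free energy (low modes after Grimme, 1 M) at ωB97M-V/def2-TZVP//B3LYP-D3(BJ)/def2-SVP in the gas phase.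

Now the same geometries at other levels. One set of structures, the saddle point and the minima on both sides as optimised at B3LYP-D3(BJ)/def2-SVP, gives a barrier in electronic energy above the separated molecules in the gas phase of 19.0 kcal/mol at B3LYP-D3(BJ)/def2-SVP, 21.2 kcal/mol at M06-2X/6-31G(d), 21.5 kcal/mol at PBE0-D3(BJ)/def2-TZVP, 25.6 kcal/mol at ωB97X-D/6-311+G(d,p) and 25.9 kcal/mol at ωB97M-V/def2-TZVP. Against the geometry's own level, going from B3LYP-D3(BJ)/def2-SVP to M06-2X/6-31G(d)//B3LYP-D3(BJ)/def2-SVP, in electronic energy in the gas phase, raises the barrier, counted from the separated molecules, by 2.2 kcal/mol. Next, going from B3LYP-D3(BJ)/def2-SVP to PBE0-D3(BJ)/def2-TZVP//B3LYP-D3(BJ)/def2-SVP, in electronic energy in the gas phase, raises the barrier, counted from the separated molecules, by 2.5 kcal/mol. And going from B3LYP-D3(BJ)/def2-SVP to ωB97X-D/6-311+G(d,p)//B3LYP-D3(BJ)/def2-SVP, in electronic energy in the gas phase, raises the barrier, counted from the separated molecules, by 6.6 kcal/mol.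

The step leads to the ring `COC(=O)OC[C@@H]1OCC=C[C@H]1C`. The path closes on a -26.5 kcal/mol reaction energy between the minima at the two ends of the path, in electronic energy at ωB97M-V/def2-TZVP//B3LYP-D3(BJ)/def2-SVP in the gas phase. The geometries' own level gives a -23.5 kcal/mol reaction energy between the minima at the two ends of the path, in electronic energy at B3LYP-D3(BJ)/def2-SVP in the gas phase. The separate molecules give a -27.0 kcal/mol reaction energy between the separate, relaxed molecules of the two sides, in electronic energy at ωB97M-V/def2-TZVP//B3LYP-D3(BJ)/def2-SVP in the gas phase. The blind forecast of -18.0 kcal/mol for the reaction energy in electronic energy between the separate, relaxed molecules of the two sides at ωB97M-V/def2-TZVP//B3LYP-D3(BJ)/def2-SVP in the gas phase turned out 9.0 kcal/mol too high.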